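`C[c:7]1[n:9][n:11][cH:6][n:3][n:2]1.CO/[CH:4]=[CH:1]/[N+](=O)[O-]>>CO[C@@H:4]1[C@:7]2(C)[N:9]=[N:11][C@@H:6]([N:3]=[N:2]2)[C@H:1]1[N+](=O)[O-]`

`C[c:7]1[n:9][n:11][cH:6][n:3][n:2]1.CC/[CH:4]=[CH:1]/[N+](=O)[O-]>>CC[C@H:4]1[C@@:7]2(C)[N:9]=[N:11][C@H:6]([N:3]=[N:2]2)[C@@H:1]1[N+](=O)[O-]`

Each of the two reactions drawn here, read from left to right, is a Diels-Alder reaction of an azine with an alkene or allene.

One change separates the two structures: the group on C4 is a methoxy group in the methoxy member and an ethyl group in the ethyl member. C4 is itself a reacting atom, so the changed group stands directly on a carbon that gains a bond. Everything else is common to both. The azine is a six-membered ring of four nitrogens and two carbons, with a methyl group on one carbon and a hydrogen on the other. Around the ring the atoms run C7, N9, N11, C6, N3, N2; C7 carries the methyl group, C6 the hydrogen. The alkene is C4-C1, each carbon with one hydrogen, and C1 carries a nitro group. Two bonds form: C7-C4 and C6-C1. No bond breaks. C4-C1 drops to a single bond. In the ring, C7-N2, C7-N9, N3-C6 and N11-C6 drop to single bonds, and N2-N3 and N9-N11 rise to double bonds. Each product is a bicycle with C7 and C6 as bridgeheads, linked by three bridges of two atoms: N2-N3, N9-N11 and C4-C1. The methyl group stays on C7, the nitro group on C1, and the methoxy or ethyl group on C4.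

All barriers here come from one level, B3LYP-D3(BJ)/def2-SVP, in the gas phase; which barrier is the lower is said only for gaps over 1.0 kcal/mol; either member's barrier starts from the separated molecules; both kinds of energy are computed on one set of geometries, optimised at B3LYP-D3(BJ)/def2-SVP, with the harmonic frequencies from there; 298.15 K and 1 atm, ideal gas, are the conditions of the free energies; the free energy, unlike the electronic energy, counts that two separate molecules give up free motion to reach one saddle point.

In electronic energy, the methoxy member has a barrier of 15.8 kcal/mol and the ethyl member one of 14.0 kcal/mol: the two lie 1.8 kcal/mol apart, and the ethyl member has the lower barrier.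

In free energy the calculation gives 31.7 kcal/mol for the methoxy member and 31.2 kcal/mol for the ethyl member: 0.5 kcal/mol apart, and so too close to call.

The change from electronic energy to free energy moves the methoxy member's barrier by +15.9 kcal/mol and the ethyl member's by +17.2 kcal/mol; the gap, the ethyl member's barrier less the methoxy member's, goes from -1.8 kcal/mol to -0.5 kcal/mol: a move of 1.3 kcal/mol.

Across 319 counted pairs of 277 reactions in this class, the sizes of the moves have these medians: 15.9 kcal/mol for a barrier, 0.6 kcal/mol for a gap; for eight of ten gaps the move is 1.1 kcal/mol or less; of the 193 pairs with a called gap in electronic energy the order is the same in free energy for 157, the other way round for none and too close to call for 36; this pair is one of those counted.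

If a further pair of this class is in question, what the gap is in electronic energy serves as the estimate in free energy, and eight of ten stay within 1.1 kcal/mol of that; against a gap's 0.6 kcal/mol, a barrier's own median move is 15.9 kcal/mol: twice as much or more; none of these numbers says how accurate the harmonic treatment is.

The gap of this pair moves by 1.3 kcal/mol, which lies beyond the 1.1 kcal/mol that covers eight cases of ten; and the order that is called in electronic energy cannot be called in free energy.

How often such an estimate holds was counted on some computed cases of the class; for further cases it may hold less often.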